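In `C/[CH:8]=[CH:6]/[CH2:9][Si:3](F)(F)F>>C[C@H:8]([CH:6]=[CH2:9])[Si:3](F)(F)F` the bond to be made is Si3-C8 and the bond to be broken is Si3-C9. As drawn, from left to right, this step is a 1,3-silyl shift of an allylsilane. The reactant is a chain of four carbon atoms, running from a methyl group through C8 and C6 to C9, with Si3 attached to C9. C8 and C6 share the carbon-carbon double bond, and each of them carries one hydrogen. The methyl group and C9 stand trans across that double bond as drawn. C9 is a methylene carbon placed between C6 and silicon. Si3 carries three fluorine atoms, which makes the group on C9 a trifluorosilyl group. In the product the same atoms are connected differently: the trifluorosilyl group stands on C8, C6 links C8 to C9, and C9 is a terminal methylene carbon. The two structures are therefore isomers.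

One bond forms and one breaks: Si3-C8 forms, and Si3-C9 breaks. Two bonds of the carbon chain change with them in the same step: C9-C6 rises to a double bond, and C6-C8 drops to a single bond. Silicon thus moves from one end of the three-carbon unit C9, C6, C8 to the other, and the double bond moves across the central atom C6 in the opposite sense. Each side of the reaction has one carbon-silicon bond and one carbon-carbon double bond, and silicon is bonded to four atoms on each side.

The two ends of that unit differ in what they carry. C8, the atom that receives silicon, bears the methyl group and one hydrogen. C9, the atom that gives silicon up, bears two hydrogens and no carbon group beyond C6. C6 keeps its one hydrogen, and Si3 keeps its three fluorine atoms. In the product C8 carries four different groups: methyl, hydrogen, trifluorosilyl and vinyl, the vinyl group being made up of C6 and C9. C8 is thus a stereocentre, drawn with one configuration, whereas the reactant has no stereocentre and has a trans double bond instead.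

How far a bond has come means the share that it has made of its change in Wiberg bond order between the path's two ends; energies are electronic, at B3LYP-D3(BJ)/def2-SVP, in the gas phase, counted from the minimum at the reactant end of the path. The barrier comes to 47.1 kcal/mol, the reaction energy to +3.7 kcal/mol. The saddle point has Si3-C8 at 2.16 Å (bond order 0.36) and Si3-C9 at 2.16 Å (bond order 0.36). On the mean the two forming and breaking bonds have come 50% of their way at the saddle point; the 146 steps of its class computed alike show a median of 51%, eight of ten between 49% and 53%: this step lies at the lower edge of that span, within a point of its end. Up to a reaction energy of +4.1 kcal/mol, their median, these steps make up the less uphill half, with saddle points at a median of 51%; the other half at 52%: within a point of each other: in this class the two halves do not part; this step is of the less uphill half. Three classes, computed alike and ordered by their median reaction energies, each with that median and, behind it, the median of how far the bonds have come at its saddle points: 382 steps of the kind a 1,3-dipolar cycloaddition of a nitrile sulfide to an alkyne: -75.1 kcal/mol, 18%; 50 steps of the kind a 1,3-dipolar cycloaddition of a nitrile oxide to a carbonyl group: -28.4 kcal/mol, 30%; this step's own class, 146 steps: +4.1 kcal/mol, 51%. Over the steps of this step's class the bond in Si3-C8's place is the further along at the saddle point in 0 of every 100, the one in Si3-C9's place in 99; in 1 the two are level or no call can be made; for this step no call can be made. Within 2 points of the median of this step's class: there lie eight of ten or more of its steps, and so much a next step of the class has to allow for.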